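What does the step `C/[N:8]=[CH:3]/[CH:1]=[C:5](/CC#N)[CH3:6]>>C[NH:8]/[CH:3]=[CH:1]\[C:5](CC#N)=[CH2:6]` make and break, and what stands at its reacting atoms?

H6-N8 has to be made and H6-C6 has to be broken. The step drawn here, read from left to right, is a [1,5] sigmatropic shift of hydrogen from a methyl group, cis to the imine carbon and facing the lone pair of nitrogen, to the nitrogen of a 1-azadiene, giving a dienamine.

The reactant is an open chain: N8 carries a methyl group and is doubly bonded to C3, C3 bears one hydrogen and is singly bonded to C1, and C1, also with one hydrogen, is doubly bonded to C5. C5 carries two carbon groups: the methyl group C6, which holds H6, and a cyanomethyl group. In the product, the dienamine, N8 is bonded to its methyl group, the former H6 and C3. C3-N8 drops to a single bond and C1-C3 rises to a double bond, with N8 and C5 cis across it as drawn. C5-C1 drops to a single bond and C6-C5 rises to a double bond. C6 is now a methylene end with two hydrogens.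

The geometries come from B3LYP-D3(BJ)/def2-SVP and stay the same at both levels; the comparison is of electronic energies in the gas phase; a reaction energy is the difference between the reactant and the product, each at its lowest located minimum. The reaction energy of this step is 4.1 kcal/mol at M06-2X/def2-TZVP, 5.3 kcal/mol at ωB97M-V/def2-TZVP, a shift of +1.2 kcal/mol. Over 193 counted steps of this class, the median shift is +1.1 kcal/mol, with eight of ten between +0.6 kcal/mol and +1.5 kcal/mol; this step, not one of those counted, lies inside that span. On a further step of the class, its reaction energy at M06-2X/def2-TZVP plus 1.1 kcal/mol stands for the one at ωB97M-V/def2-TZVP; 0.5 kcal/mol is the margin (how far that span reaches from its median); what the margin covers is the shift's spread among the counted steps, not the error of either level. For this step the rule yields 4.1 kcal/mol plus 1.1 kcal/mol, that is 5.2 kcal/mol, where ωB97M-V/def2-TZVP gives 5.3 kcal/mol, 0.1 kcal/mol away, inside the margin; if the 1.1 kcal/mol is left out, the gap comes to 1.2 kcal/mol.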